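In `C=CCOc1ccc(COC(C)=O)cc1`, the groups at the reacting atoms can be read from the drawing: the benzene ring carries an allyloxy group and, para to it, an acetoxymethyl group, and the ether oxygen stands between the ring and a methylene carbon of the allyl chain. With labels, the step is drawn as `CC(=O)OC[c:1]1[cH:11][cH:9][c:12]([O:5][CH2:3][CH:8]=[CH2:4])[cH:6][cH:7]1>>CC(=O)OC[C:1]1=[CH:11][C@H:9]([CH2:4][CH:8]=[CH2:3])[C:12](=[O:5])[CH:6]=[CH:7]1`, and its product is `C=CC[C@H]1C=C(COC(C)=O)C=CC1=O`. As drawn, from left to right, this step is a Claisen-type [3,3]-sigmatropic rearrangement of an allyl vinyl or allyl aryl ether, sulfide or amine.

The ring carbon C12 bears O5, and O5 bears C3; C3 is joined to C8, and C8 to the terminal methylene carbon C4. The ring neighbours of C12 are C9 and C6, each with one hydrogen atom, and C1, which carries the acetoxymethyl group, is para to C12. The product is a cyclohexadienone with its carbonyl carbon at C12. C9-C4 forms and O5-C3 breaks. C4, once the terminal carbon of the chain, is the methylene carbon bound to the ring in the product, and C3 is the new terminal methylene carbon. Within the chain, C3-C8 rises to a double bond and C8-C4 drops to a single bond. At the oxygen, C12-O5 rises to a double bond. In the ring, C9-C12 drops to a single bond, C6-C12 drops to a single bond, C9-C11 drops to a single bond and C1-C7 drops to a single bond, while C11-C1 rises to a double bond and C7-C6 rises to a double bond. In the product, C9 carries a hydrogen atom and the allyl chain, and it is drawn as a stereocentre.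

A solvent model enters by single points alone, on the geometries optimised in the gas phase; a barrier is counted from the reactant at its lowest located minimum; barriers are told in electronic energy, at B3LYP-D3(BJ)/def2-SVP. The barrier of this step is 34.1 kcal/mol in the gas phase, 32.5 kcal/mol in a conductor-like polarizable continuum model of acetonitrile: the change of medium shifts the barrier by -1.6 kcal/mol. Taking the 2,229 counted steps of the class together, the same change of medium shifts the barrier by -1.2 kcal/mol in the median, and by -2.1 kcal/mol to -0.2 kcal/mol in eight of ten; this step is one of the counted; it lies within that span. If a further step of this class is in question, take 1.2 kcal/mol off the value in the gas phase, and the result estimates that step's barrier in the conductor-like model of acetonitrile; that estimate has a margin of 1.0 kcal/mol, the span's greatest distance from the median; what the margin covers is the shift's spread among the counted steps, not a model's error; with 1.0 kcal/mol of margin on 1.2 kcal/mol, eight cases of ten share the sign of the shift, while its size runs from -2.1 kcal/mol to -0.2 kcal/mol. For the step at hand, 34.1 kcal/mol less 1.2 kcal/mol gives 32.9 kcal/mol; the barrier computed in the conductor-like model of acetonitrile is 32.5 kcal/mol, and that leaves 0.4 kcal/mol, inside the margin; without the 1.2 kcal/mol of the rule the gap is 1.6 kcal/mol.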